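`C1CC1[CH:4]=[O+:5][BH3-:7]`

A cyclopropyl group and one hydrogen sit on the carbon C4 in the step drawn as `C1CC1[CH:4]=[O+:5][BH3-:7]>>C1CC1[CH2:4][O:5][BH2:7]`. As drawn, from left to right, this step is a hydride shift from boron to carbon in the Lewis adduct of a borane and a carbonyl compound. The reactant, `[BH3-:7][O+:5]=[CH:4]C1CC1`, is the adduct of cyclopropanecarbaldehyde and borane. In it C4 is doubly bonded to O5, and O5 is singly bonded to B7; O5 carries a formal positive charge and B7 a formal negative charge. B7 bears three hydrogens, H7 among them. The product, `[BH2:7][O:5][CH2:4]C1CC1`, is cyclopropylmethoxyborane, an alkoxyborane with no formal charge on any atom. H7 passes from B7 to C4: the bond H7-C4 forms and B7-H7 breaks. C4-O5 drops to a single bond. On the product side C4 bears the cyclopropyl group, two hydrogens and O5, and B7 bears two hydrogens and O5. One set of geometries, optimised at B3LYP-D3(BJ)/def2-SVP, serves both levels; each reaction energy is taken between the reactant and the product, each at its lowest located minimum; the energies are electronic, in the gas phase. From B3LYP-D3(BJ)/def2-SVP to B3LYP-D3(BJ)/def2-TZVP this step's reaction energy goes from -33.0 kcal/mol to -32.3 kcal/mol; that is a shift of +0.7 kcal/mol. Within the class, over 253 counted steps, shifts run from +0.3 kcal/mol to +1.5 kcal/mol in eight cases of ten, with a median of +1.1 kcal/mol; this step, one of those counted, lies inside that span. As to a further step of the class, the estimate of the reaction energy at B3LYP-D3(BJ)/def2-TZVP is the value at B3LYP-D3(BJ)/def2-SVP plus 1.1 kcal/mol, allowing 0.8 kcal/mol (how far that span reaches from its median); the margin tells how well the one level can stand in for the other in this class, not how accurate either is. Worked on this step, -33.0 kcal/mol plus 1.1 kcal/mol makes -31.9 kcal/mol; the calculation at B3LYP-D3(BJ)/def2-TZVP has -32.3 kcal/mol, a gap of 0.4 kcal/mol, inside the margin.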